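The forecaster looked at one drawing: `Fc1ccc(cc1)/[C:1](C)=[NH+:6]/c1n[nH]c(N)c1/N=N/c1cccc[n+]1[O-].c1c[cH:3][c:8]([nH:4]1)C.c1cc(ccc1)OP(Oc1ccccc1)([O-])=O>>c1cc(ccc1F)[C@:1](C)([NH:6]c1c(/N=N/c2cccc[n+]2[O-])c(N)[nH]n1)[C@H:3]1[C:8](C)=[NH+:4]C=C1.[O-]P(Oc1ccccc1)(=O)Oc1ccccc1`. Its first thought was that C3 of the pyrrole should attack the cationic imine carbon C1 of the substrate. In kind, the step is an addition of an indole or pyrrole to an iminium ion, with a phosphate beside both. The diphenyl phosphate appears unchanged on both sides of the drawing.

The forecaster argued that several features should make the step harder. C1 would become a quaternary centre carrying methyl, fluoroaryl and amino groups. Conjugation with the aryl ring and the aminopyrazole should soften its pull on the incoming ring. The phosphate was thought to temper the iminium charge and to form a very stable ion pair. Attack through a beta carbon of the pyrrole should be less favourable than attack through an alpha carbon. The ring should also give up its stabilised electron system, and the forecaster inferred a late transition state. Two things should pull the other way: the partners would be preassembled, and the phosphate could begin to accept the developing acidity at N4. The forecaster reasoned from both sides to one figure for the barrier. The forecaster inferred its distance for C1-C3 from a late transition state at that substituted centre.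

Now for the calculation. A neural network potential named OrbMol v2 gave energies and coordinates. Gas-phase electronic energy is meant, counted from the reactant-side minimum, unless noted; at the start of the path the molecules form a single complex.

How high is the climb? The step needs a barrier that comes to 15.6 kcal/mol; the blind guess of 15.0 kcal/mol for the barrier lies 0.6 kcal/mol under the calculated value. Next comes a reaction energy of 12.4 kcal/mol between the minima at either end, where the products remain together as an ion pair. The path was followed from a single starting conformer.

Then the bonds. In the reactants C1 and C3 are unbonded. In the product C1-C3 is a new bond, C1-N6 falls to a single bond, C3-C8 is a single bond, and C8-N4 becomes a double bond. The Wiberg bond orders were computed with GFN2-xTB. The saddle point carries a C1-C3 bond order of 0.53 at the saddle point and a C1-N6 bond order of 1.21. Inside the pyrrole ring, the same structure has a C3-C8 bond order of 1.17 and a C8-N4 bond order of 1.47.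

Last comes the length of the new bond. The product carries C1-C3 measuring 1.62 Å at the product end of the path. The computed saddle point has C1-C3 of length 1.90 Å at the saddle. The forecast of 2.10 Å for C1-C3 is 0.20 Å longer than the calculated value. The potential mimics ωB97M-V in def2-TZVPD. The energy of the saddle point was raised by four tenths of a kcal/mol, to match DFT on similar steps.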